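How high is the climb when an allyl group moves from boron across to an imine carbon inside one adduct? Start from the drawing: `F[B-:1](F)([CH2:9][CH:4]=[CH2:7])[N+:8](Cc1cccnc1)=[CH2:3]>>F[B:1](F)[N:8](Cc1cccnc1)[CH2:3][CH2:7][CH:4]=[CH2:9]`. As drawn, from left to right, this step is a transfer of the allyl group from boron to the imine carbon within the adduct of an allylborane with an imine, over a ring of six, giving an aminoborane.

Left side first. B1 carries two fluorines and the allyl chain through C9, and it is bonded to N8. N8 carries the pyridylmethyl group and a double bond to C3, a methylene end. In the chain, C9 is joined to C4, and C4 is double-bonded to C7. On the right, boron keeps its two fluorines and N8, and the chain hangs from C3 through C7, with its double bond now between C4 and C9.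

Comparing the sides: C7-C3 forms and C9-B1 breaks. C4-C9 rises to a double bond, C7-C4 drops to a single bond, and N8-C3 drops to a single bond. Counting round C7, C4, C9, B1, N8 and C3 gives six atoms, so the chain reaches the imine carbon through boron and nitrogen.

What is open: does the new bond appear while the old one is still there, or does one change go ahead of the other? And where between the two ends does the saddle point lie?

At the saddle point those six atoms sit in a boat. The optimised structure has lengths of 2.14 Å for C7-C3 and 1.87 Å for C9-B1 at the transition state. For scale, the path starts from C9-B1 measuring 1.63 Å at the reactant end of the path and ends with C7-C3 measuring 1.54 Å at the product end of the path.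

How far has each bond come? One convention for that: bond orders are Wiberg bond orders in the IAO basis and charges are IAO charges, at B3LYP-D3(BJ)/def2-SVP. C7-C3 stands at 43% of its change in bond order at the transition state, and C9-B1 stands at 36% of its change in bond order. On average the two forming and breaking bonds stand at 39% of their change in bond order, and the transition state is early. Along the path C7-C3 and C9-B1 change together, and the path runs in one stage. The boron-nitrogen link, drawn single on both sides, shows a B1-N8 bond order of 0.88 at the transition state.

Now the height. Unless something else is named, an energy here is an electronic energy at ωB97M-V/def2-TZVP on geometries from B3LYP-D3(BJ)/def2-SVP in the gas phase and a barrier is counted from the minimum at the reactant end of the path. The climb comes out as a barrier of 13.5 kcal/mol at ωB97M-V/def2-TZVP//B3LYP-D3(BJ)/def2-SVP in the gas phase, in electronic energy, above the minimum at the reactant end of the path. And where does the step end? The calculation closes it with a -26.8 kcal/mol reaction energy at ωB97M-V/def2-TZVP//B3LYP-D3(BJ)/def2-SVP in the gas phase, in electronic energy, between the minima at the two ends of the path.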